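What happens at the atoms of this step, and what does its barrier say for a next step of its class?

Let us start with what sits on the reacting atoms as drawn in `CC[N+:7](=[CH2:6])[O-:4].CS(=O)(=O)/[N:5]=[CH:9]/C>>CC[N:7]1[CH2:6][N:5](S(C)(=O)=O)[C@H:9](C)[O:4]1`. As drawn, from left to right, this step is a 1,3-dipolar cycloaddition of a nitrone to an imine. The nitrone is `CC[N+:7](=[CH2:6])[O-:4]`. Its carbon, C6, is a methylene end: it bears two hydrogens and is joined to N7 by a double bond. N7 carries the ethyl group and a formal positive charge, and O4, joined to N7 by a single bond, carries a formal negative charge. The imine is `CS(=O)(=O)/[N:5]=[CH:9]/C`. Its nitrogen, N5, bears the methanesulfonyl group, attached through sulfur, and its carbon, C9, bears a methyl group and one hydrogen. N5 and C9 share a double bond, and the imine is drawn with formal charges on none of its atoms.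

Now pair the ends of the two molecules. The oxygen O4 meets the carbon C9, and the carbon C6 meets the nitrogen N5. Two bonds form in the same step: O4-C9 and C6-N5. In that step C6-N7 drops to a single bond, and N5-C9 drops to a single bond.

The product, `CC[N:7]1[CH2:6][N:5](S(C)(=O)=O)[C@H:9](C)[O:4]1`, holds a new ring of five atoms, in which O4 is joined to both N7 and C9, and the formal charges are gone. N7 still bears the ethyl group, N5 the methanesulfonyl group, and C9, now a stereocentre, the methyl group.

Geometries from B3LYP-D3(BJ)/def2-SVP; on them electronic energies in the gas phase, barriers from the complex of the two partners. The transition state computed for this step is the exo one. The two molecules first bind to a complex that lies 15.4 kcal/mol below them at B3LYP-D3(BJ)/def2-SVP; from the separated molecules the saddle point stands at 0.7 kcal/mol: the barriers here count from the complex, where the climb starts. The depth of the complex is no sharp number here: in a double-zeta basis close partners borrow each other's basis functions, and that lowers both the complex and the transition state by a few kcal/mol against the separated molecules. This step's barrier reads 16.1 kcal/mol at B3LYP-D3(BJ)/def2-SVP and 14.0 kcal/mol at ωB97M-V/def2-TZVP, a move by -2.1 kcal/mol. The 53 steps of its class computed alike show +0.6 kcal/mol in the median for that change, eight of ten between -0.8 kcal/mol and +2.0 kcal/mol: this step lies under the lower end of that span. In eight of ten or more of these steps the class's median, added to the barrier at B3LYP-D3(BJ)/def2-SVP, gave the barrier at ωB97M-V/def2-TZVP to within 1.4 kcal/mol: on a next step of the class computed alike allow for that much. This step's own sum, 16.7 kcal/mol, misses its barrier at ωB97M-V/def2-TZVP by 2.7 kcal/mol: more than the allowance; with nothing added the two barriers lie 2.1 kcal/mol apart; this step is itself among the 53 steps counted.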